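Notes to self, ring opening of a fluorophenyl ketone. Both paths share one skeleton and break one bond, and that is where to begin. The reactant is a four-membered ring ketone carrying a methyl group and a fluorophenyl ring: `C[C@@H]1C(=O)C=C1c1ccccc1F` on the Z-alkene path, `C[C@H]1C(=O)C=C1c1ccccc1F` on the E-alkene path. The two are drawn as mirror images, with opposite configuration at the methyl-bearing carbon, but either enantiomer can take either path; ring atoms and substituents are identical.

With labels, the step as drawn for the Z-alkene is `C[C@@H:9]1[C:5](=O)[CH:1]=[C:2]1c1ccccc1F>>C/[CH:9]=[C:2](\c1ccccc1F)[CH:1]=[C:5]=O`. Reading the labels: C9 holds the methyl group, C5 is the carbonyl carbon, C1 carries a hydrogen, and C2 holds the fluorophenyl ring, with a drawn double bond between C1 and C2. A note for the charges I come to: the charges are IAO charges and the bond orders are of Wiberg's kind, in the IAO basis, at B3LYP-D3(BJ)/def2-SVP.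

One bond breaks, C5-C9, the ring bond between the carbonyl carbon and the methyl-bearing carbon. The ring opens. C5-C1 rises to a double bond, giving the ketene unit of the product. C2-C9 rises to a double bond, the new alkene. C1-C2 drops to a single bond. All of that goes for both paths.

The fork lies at the new C2-C9 double bond. C2 bears the fluorophenyl ring and the C1 arm; C9 bears the methyl group and a hydrogen. The Z-alkene path ends in `C/[CH:9]=[C:2](/[CH:1]=[C:5]=O)c1ccccc1F`, with the methyl group and the fluorophenyl ring on the same side of C2-C9. The E-alkene path ends in `C/[CH:9]=[C:2](\[CH:1]=[C:5]=O)c1ccccc1F`, with the methyl group on the side of the C1 arm. Same atoms, same broken bond, two names for the outcome.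

Open questions, then. How high is the barrier on each path, and how large is the gap between them? Where along the path does each transition state stand? Do the two differ at C5 and C9? Do the two products differ in energy? How far does the gap hang on the level?

Ground rule for every energy in these notes: what follows is electronic energy at ωB97M-V/def2-TZVP on geometries from B3LYP-D3(BJ)/def2-SVP in the gas phase wherever nothing else is named, with each barrier counted from the reactant at its lowest located minimum. Setting the two saddle points side by side, from the E-alkene path to the Z-alkene path the barrier in electronic energy above the reactant at its lowest located minimum at ωB97M-V/def2-TZVP//B3LYP-D3(BJ)/def2-SVP in the gas phase goes down by 4.2 kcal/mol, from 33.1 kcal/mol to 28.9 kcal/mol. On those barriers, the Z-alkene path is favoured over the E-alkene path, of the paths computed.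

Next, the saddle points themselves. Where does each one stand on its path? The transition state is central in both paths. Now the breaking bond and its two end atoms: the two paths are about the same in the C5-C9 distance, the charge on C5 and the charge on C9, all at the transition state.

Then the far end of the step. Both products carry the same atoms and the same bond pattern, and they differ in the arrangement at C2-C9. For the energy of the whole step, the reaction energy in electronic energy between the reactant and the product, each at its lowest located minimum at ωB97M-V/def2-TZVP//B3LYP-D3(BJ)/def2-SVP in the gas phase on the E-alkene path, 2.6 kcal/mol, and that on the Z-alkene path, 2.6 kcal/mol, are about the same.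

One closing entry, to set beside the gap I noted: the barrier in electronic energy above the reactant at its lowest located minimum at B3LYP-D3(BJ)/def2-SVP in the gas phase on the E-alkene path, 30.1 kcal/mol, is higher than that on the Z-alkene path, 26.0 kcal/mol.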